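Let us put both molecules on the board and simply look at them: `C=C/[CH:8]=[N+:9](/C)[O-:7]` and `O=[N+]([O-])/[CH:6]=[CH:1]/C(F)(F)F`. In the dipole, C8 carries a vinyl group, N9 carries a methyl group and the formal positive charge, and O7 carries the formal negative charge. In the alkene, C6 carries the nitro group and C1 carries the trifluoromethyl group, and the double bond between them is drawn trans. The ends of the dipole are C8 and O7, the ends of the alkene are C6 and C1, so there are two ways to pair them.

One pairing joins C8 to C1 and O7 to C6, which puts the nitro-bearing carbon at oxygen: `C=C/[CH:8]=[N+:9](/C)[O-:7].O=[N+]([O-])/[CH:6]=[CH:1]/C(F)(F)F>>C=C[C@H:8]1[N:9](C)[O:7][C@@H:6]([N+](=O)[O-])[C@@H:1]1C(F)(F)F`. The other joins C8 to C6 and O7 to C1, which puts the nitro-bearing carbon at carbon: `C=C/[CH:8]=[N+:9](/C)[O-:7].O=[N+]([O-])/[CH:6]=[CH:1]/C(F)(F)F>>C=C[C@H:8]1[N:9](C)[O:7][C@@H:1](C(F)(F)F)[C@@H:6]1[N+](=O)[O-]`. Two bonds form in each case. Each pairing comes in an exo and an endo form, with the nitro group as the reference, and that gives us four paths from the same two molecules. On all four, the reacting atoms form a ring of five atoms, C8-N9 drops to a single bond, and C1-C6 drops to a single bond.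

What would someone expect from these drawings alone? The forecaster reasoned that the nitro group would pull charge from C6 and leave C1 strongly electrophilic. It thought that O7 would be the more nucleophilic end of the dipole, and it argued that C8 would best tolerate bonding to C6. The forecaster expected that the two paths at carbon would therefore be the matched pair. The trifluoromethyl group should then stand beside the small oxygen and away from the vinyl group on C8. The forecaster judged that the reversed pairing would set the trifluoromethyl group against C8, and it judged that both paths at oxygen would lie well above the matched pair. Within the matched pair the forecaster reasoned that the endo approach would let the nitro oxygens interact attractively with N9 and C8, so the forecaster expected that endo at carbon would come lowest, with exo at carbon next. For the other pair it reasoned that the endo approach would press the nitro group against O7 and the methyl group more than it would gain, and it expected that exo at oxygen would come below endo at oxygen.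

The level is ωB97M-V/def2-TZVP//B3LYP-D3(BJ)/def2-SVP in the gas phase, the energies are given in electronic energy and a barrier is counted from the separated molecules, unless something else is named. The blind forecast that the barriers would rise in the order the endo nitro-bearing carbon at carbon path, the exo nitro-bearing carbon at carbon path, the exo nitro-bearing carbon at oxygen path and the endo nitro-bearing carbon at oxygen path holds as far as the calculation tells them apart: in rising order of the barrier in electronic energy above the separated molecules at ωB97M-V/def2-TZVP//B3LYP-D3(BJ)/def2-SVP in the gas phase: the endo nitro-bearing carbon at carbon path, 2.4 kcal/mol, and the exo nitro-bearing carbon at carbon path, 3.2 kcal/mol, about the same; the exo nitro-bearing carbon at oxygen path, 5.7 kcal/mol; the endo nitro-bearing carbon at oxygen path, 7.9 kcal/mol. The series spans a range of 5.5 kcal/mol between the lowest and the highest value of the barrier in electronic energy above the separated molecules at ωB97M-V/def2-TZVP//B3LYP-D3(BJ)/def2-SVP in the gas phase in the series. For the two paths at carbon, the barrier in electronic energy above the separated molecules at ωB97M-V/def2-TZVP//B3LYP-D3(BJ)/def2-SVP in the gas phase of the exo nitro-bearing carbon at carbon path and that of the endo nitro-bearing carbon at carbon path lie 0.8 kcal/mol apart, which counts as about the same. The endo nitro-bearing carbon at carbon path and the exo nitro-bearing carbon at carbon path lie too close to name a winner.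

With the barriers on the board, we turn to the saddle points themselves and keep one convention in mind: the bond orders are of Wiberg's kind, in the IAO basis and the charges are IAO charges, at B3LYP-D3(BJ)/def2-SVP. The transition state is central in all four paths. We now write the two forming distances beside each drawing, in turn. We begin with C8-C1 at 2.07 Å and O7-C6 at 1.98 Å at the transition state of the exo nitro-bearing carbon at oxygen path. Beside the next drawing we write C8-C6 at 2.43 Å and O7-C1 at 1.74 Å at the transition state of the exo nitro-bearing carbon at carbon path, and O7-C1 is further along than C8-C6 at the transition state of the exo nitro-bearing carbon at carbon path. The third drawing carries C8-C6 at 2.30 Å and O7-C1 at 1.77 Å at the transition state of the endo nitro-bearing carbon at carbon path, and O7-C1 is further along than C8-C6 at the transition state of the endo nitro-bearing carbon at carbon path. The last drawing carries C8-C1 at 2.13 Å and O7-C6 at 1.97 Å at the transition state of the endo nitro-bearing carbon at oxygen path.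

Now we look at C8, the dipole end that every path joins to a carbon. In rising order of the charge on C8 at the transition state: the endo nitro-bearing carbon at oxygen path, -0.02 e, and the exo nitro-bearing carbon at oxygen path, -0.02 e, about the same; the endo nitro-bearing carbon at carbon path, 0.01 e, and the exo nitro-bearing carbon at carbon path, 0.01 e, about the same. Does the charge on C8 at the transition state go along with the barrier?

Among the four paths, in every pair that differs in both, the lower barrier in electronic energy above the separated molecules at ωB97M-V/def2-TZVP//B3LYP-D3(BJ)/def2-SVP in the gas phase goes with the more positive charge on C8 at the transition state; in one further pair the barrier differs though that charge does not.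

Now the reaction energies. In rising order of the reaction energy in electronic energy between the separate, relaxed molecules of the two sides at ωB97M-V/def2-TZVP//B3LYP-D3(BJ)/def2-SVP in the gas phase: the exo nitro-bearing carbon at oxygen path, -38.7 kcal/mol; the endo nitro-bearing carbon at oxygen path, -33.8 kcal/mol; the endo nitro-bearing carbon at carbon path, -32.1 kcal/mol, and the exo nitro-bearing carbon at carbon path, -31.6 kcal/mol, about the same. Does the reaction energy go along with the barrier?

Among the four paths, in four of the five pairs that differ in both, the lower barrier in electronic energy above the separated molecules at ωB97M-V/def2-TZVP//B3LYP-D3(BJ)/def2-SVP in the gas phase goes with the higher reaction energy between the separate, relaxed molecules of the two sides, in the other one with the lower.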